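The reactant `O=C1CC(=O)N1`, with labels `O=[C:3]1[NH:7][C:4](=O)[CH2:9]1`, is a ring of four atoms: C3, N7, C4 and C9. C3 and C4 each carry a carbonyl oxygen outside the ring. N7 carries one hydrogen and is bonded to both carbonyl carbons. C9 is a methylene group, also bonded to both carbonyl carbons.

Which bonds must change to reach the products `[CH2:9]=[C:3]=O` and `[NH:7]=[C:4]=O`? One product keeps C3 with C9, the other keeps C4 with N7. So C9-C4 breaks and N7-C3 breaks. C9-C3 rises to a double bond, and N7-C4 rises to a double bond. At the saddle point the reacting atoms form a ring of four atoms.

Where do the geometries come from, and how are the energies counted? For all that comes next, the level is B3LYP-D3(BJ)/def2-SVP in the gas phase and the energies are given in electronic energy, unless something else is named; a barrier is counted from the minimum at the reactant end of the path. The saddle point and the minima on both sides of it were optimised there, and every other level is a single point on those geometries.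

How high is the climb to the saddle point at the geometries' own level? The calculation gives a 50.9 kcal/mol barrier in electronic energy above the minimum at the reactant end of the path at B3LYP-D3(BJ)/def2-SVP in the gas phase.

What does the same functional give once its dispersion term is left out? The calculation gives a 51.1 kcal/mol barrier in electronic energy above the minimum at the reactant end of the path at B3LYP/def2-SVP//B3LYP-D3(BJ)/def2-SVP in the gas phase.

What do the two other functionals with their other basis set give? From one of them comes a 49.1 kcal/mol barrier in electronic energy above the minimum at the reactant end of the path at M06-2X/def2-TZVP//B3LYP-D3(BJ)/def2-SVP in the gas phase. From the other comes a 49.7 kcal/mol barrier in electronic energy above the minimum at the reactant end of the path at ωB97M-V/def2-TZVP//B3LYP-D3(BJ)/def2-SVP in the gas phase.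

What separates the two ends of the path? At the geometries' own level the calculation gives a reaction energy of 22.9 kcal/mol in electronic energy between the minima at the two ends of the path at B3LYP-D3(BJ)/def2-SVP in the gas phase. The same question put to the other levels, in the same order, yields a reaction energy of 20.9 kcal/mol in electronic energy between the minima at the two ends of the path at B3LYP/def2-SVP//B3LYP-D3(BJ)/def2-SVP in the gas phase. Next comes a reaction energy of 20.4 kcal/mol in electronic energy between the minima at the two ends of the path at M06-2X/def2-TZVP//B3LYP-D3(BJ)/def2-SVP in the gas phase. Then comes a reaction energy of 22.0 kcal/mol in electronic energy between the minima at the two ends of the path at ωB97M-V/def2-TZVP//B3LYP-D3(BJ)/def2-SVP in the gas phase.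

How much does the barrier move against the geometries' own level? According to the calculation, going from B3LYP-D3(BJ)/def2-SVP to B3LYP/def2-SVP//B3LYP-D3(BJ)/def2-SVP, in electronic energy in the gas phase, moves the barrier, counted from the minimum at the reactant end of the path, by 0.2 kcal/mol, which counts as about the same. For the next functional, going from B3LYP-D3(BJ)/def2-SVP to M06-2X/def2-TZVP//B3LYP-D3(BJ)/def2-SVP, in electronic energy in the gas phase, lowers the barrier, counted from the minimum at the reactant end of the path, by 1.8 kcal/mol. For the remaining one, going from B3LYP-D3(BJ)/def2-SVP to ωB97M-V/def2-TZVP//B3LYP-D3(BJ)/def2-SVP, in electronic energy in the gas phase, lowers the barrier, counted from the minimum at the reactant end of the path, by 1.2 kcal/mol.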